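`C[C:8]#[N+:3][S-:5].CO[C@H](C)[CH:4]=[O:9]`

A methyl group sits on C8, and C4 carries a hydrogen and a neighbouring carbon that bears a methoxy group, a methyl group and a hydrogen: `C[C:8]#[N+:3][S-:5].CO[C@H](C)[CH:4]=[O:9]>>CO[C@H](C)[C@@H:4]1[C:8](C)=[N:3][S:5][O:9]1`.

The step drawn here, read from left to right, is a 1,3-dipolar cycloaddition of a nitrile sulfide to a carbonyl group. This way round is one of two ways in which these two partners could add; calculation alone does not settle which way such partners take in an experiment.

The nitrile sulfide on the left has its reacting chain running C8, N3, S5. C8-N3 is drawn as a triple bond, N3 has a formal plus charge and S5 has a formal minus charge. The second molecule on the left is an aldehyde, with C4 double-bonded to O9 and a stereocentre right next to C4. The molecule on the right is a five-membered ring made of C4, C8, N3, S5 and O9, and it is drawn with no formal charges. Two bonds are new on the product side: C8-C4 forms between the two carbons, and S5-O9 closes the ring between sulfur and oxygen. No bond is gone outright. C4-O9 drops to a single bond, and C8-N3 is drawn as a double bond in the ring. C4 then has four different neighbours: its hydrogen, O9, C8 and the side-chain carbon. It is a new stereocentre, drawn with a defined configuration. C8 has three neighbours in the product: N3, C4 and its methyl carbon. S5 is bonded to N3 and O9.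

All energies are electronic energies in the gas phase; reaction energies are differences between the separate, relaxed molecules of the two sides; both levels are run on one set of geometries, from B3LYP-D3(BJ)/def2-SVP. For this step the calculation gives a reaction energy of -17.9 kcal/mol at B3LYP-D3(BJ)/def2-SVP and of -18.0 kcal/mol at B3LYP-D3(BJ)/def2-TZVP; the shift is -0.1 kcal/mol. For this class (63 counted steps), the shift has a median of +2.9 kcal/mol, eight of ten from +2.2 kcal/mol to +3.5 kcal/mol; not among those counted, this step lies under that span. For a further step of this class, the estimate of the reaction energy at B3LYP-D3(BJ)/def2-TZVP is the value at B3LYP-D3(BJ)/def2-SVP plus 2.9 kcal/mol, allowing 0.7 kcal/mol, as far as that span reaches from the median; what the margin covers is the shift's spread among the counted steps, not the error of either level. This step by the rule: -17.9 kcal/mol plus 2.9 kcal/mol comes to -15.0 kcal/mol, against -18.0 kcal/mol at B3LYP-D3(BJ)/def2-TZVP; the two values lie 3.0 kcal/mol apart, outside the margin. On the same geometries the more reliable ωB97M-V/def2-TZVP gives this step a reaction energy of -27.3 kcal/mol.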